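Both molecules are allyl sulfoxides: `[CH2:9]=[CH:1][CH2:5][S@:3](=[O:6])c1ccc(C(=O)OC)cc1` and `[CH2:9]=[CH:1][CH2:5][S@:3](=[O:6])C1CCC1`. In each, S3 carries the oxygen O6, an allyl chain bound through C5, and one further group. That further group is the whole difference: a 4-(methoxycarbonyl)phenyl ring in one member, a cyclobutyl ring in the other. The step as drawn is `COC(=O)c1ccc([S@:3]([CH2:5][CH:1]=[CH2:9])=[O:6])cc1>>COC(=O)c1ccc([S:3][O:6][CH2:9][CH:1]=[CH2:5])cc1` for the 4-(methoxycarbonyl)phenyl member and `C1CC([S@:3]([CH2:5][CH:1]=[CH2:9])=[O:6])C1>>C1CC([S:3][O:6][CH2:9][CH:1]=[CH2:5])C1` for the cyclobutyl member. C9-O6 forms and C5-S3 breaks, while C1-C5 rises to a double bond, and both C9-C1 and S3-O6 drop to a single bond. The reacting atoms form a ring of five atoms at the transition state. The varied group stands on S3 itself, an atom that loses a bond in this step and belongs to that ring.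

From the structures one would expect S3 to gain electron density on the way to the transition state. The forecaster reasoned that a group able to take up this density should lower the barrier. It reasoned that the aryl ring would do so by conjugation with the sulfur lone pairs and that the para ester would strengthen the effect. The forecaster thought that the cyclobutyl group would offer nothing of the kind. The forecaster concluded that the 4-(methoxycarbonyl)phenyl member would have the lower barrier and that a definite gap would separate the two.

The level is ωB97M-V/def2-TZVP//B3LYP-D3(BJ)/def2-SVP in the gas phase and the energies are given in electronic energy, unless something else is named; a barrier is counted from the reactant at its lowest located minimum. On the order of the two barriers, the blind forecast that the 4-(methoxycarbonyl)phenyl member would have the lower barrier holds: the barrier in electronic energy above the reactant at its lowest located minimum at ωB97M-V/def2-TZVP//B3LYP-D3(BJ)/def2-SVP in the gas phase for the cyclobutyl member, 27.8 kcal/mol, is higher than that for the 4-(methoxycarbonyl)phenyl member, 23.9 kcal/mol. The blind forecast of 2.5 kcal/mol for the gap by which the 4-(methoxycarbonyl)phenyl member would lie below the other, both barriers taken in electronic energy above the reactant at its lowest located minimum at ωB97M-V/def2-TZVP//B3LYP-D3(BJ)/def2-SVP in the gas phase, came out 1.4 kcal/mol too small, which counts as a hit. In the calculation, the barrier in electronic energy above the reactant at its lowest located minimum at ωB97M-V/def2-TZVP//B3LYP-D3(BJ)/def2-SVP in the gas phase of the cyclobutyl member lies 3.9 kcal/mol above that of the 4-(methoxycarbonyl)phenyl member.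

The transition states come next. The varied group stands on S3, and the bond to ask about is C5-S3. By bond order is meant the Wiberg bond order in the IAO basis, at B3LYP-D3(BJ)/def2-SVP. For this breaking bond, the share of its change in bond order that C5-S3 has made at the transition state of the 4-(methoxycarbonyl)phenyl member, 58%, and that at the transition state of the cyclobutyl member, 59%, are about the same. In length, C5-S3 at the transition state of the cyclobutyl member, 2.52 Å, is longer than that bond at the transition state of the 4-(methoxycarbonyl)phenyl member, 2.48 Å. The forming bond stands across the ring, between O6 and the allyl terminus C9. Its progress is the next question, and here the share of its change in bond order that C9-O6 has made at the transition state of the 4-(methoxycarbonyl)phenyl member, 33%, is smaller than that at the transition state of the cyclobutyl member, 39%. The optimised structures give its length: C9-O6 at the transition state of the cyclobutyl member, 2.05 Å, is shorter than that bond at the transition state of the 4-(methoxycarbonyl)phenyl member, 2.13 Å. Within the 4-(methoxycarbonyl)phenyl member, C5-S3 is further along than C9-O6 at the transition state of the 4-(methoxycarbonyl)phenyl member. The cyclobutyl member has its own answer: at the transition state of the cyclobutyl member, C5-S3 is further along than C9-O6. The transition state is central in both members. For the step from end to end, the reaction energy in electronic energy between the separate, relaxed molecules of the two sides at ωB97M-V/def2-TZVP//B3LYP-D3(BJ)/def2-SVP in the gas phase for the 4-(methoxycarbonyl)phenyl member, 0.0 kcal/mol, is lower than that for the cyclobutyl member, 2.4 kcal/mol.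

Does the C9-O6 distance at the transition state go along with the barrier here?

In this pair the lower barrier in electronic energy above the reactant at its lowest located minimum at ωB97M-V/def2-TZVP//B3LYP-D3(BJ)/def2-SVP in the gas phase goes with the longer C9-O6 distance at the transition state.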